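Take `FC(F)(F)[C:1]#[N+:7][S-:5].CC[C:2]#[C:8]C(=O)OC>>CC[c:2]1[c:1](C(F)(F)F)[n:7][s:5][c:8]1C(=O)OC`: C1-C2 and S5-C8 have to be made, and C1-N7 and C2-C8, both triple bonds as drawn, have to give up that status while the atoms stay joined. Nothing breaks outright here: two bonds form, and the other two remain bonds between the same atoms.

Start with the molecule on the left. It is a chain of three atoms, C1, N7 and S5, with a trifluoromethyl group on C1. N7 carries a formal positive charge and S5 a formal negative one. The ends of the chain are C1 and S5, and these are the atoms that take on new partners. N7 stands in the middle, keeps both of its neighbours and gets no new bond.

The second molecule is an alkyne, with C2 and C8 as its two triple-bonded carbons. C2 bears an ethyl group and C8 bears a methyl ester group. Each of these carbons receives one end of the chain: C1 joins C2, and S5 joins C8. The carbon with the trifluoromethyl group therefore ends up next to the carbon with the ethyl group, and the sulfur ends up next to the carbon with the ester.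

Now count round the product: C2, C1, N7, S5, C8 and back to C2, a five-membered ring. C1-N7 and C2-C8 are both ring bonds in it. The trifluoromethyl, ethyl and ester groups come through untouched on their carbons, and the formal charges of the chain are gone from the product as drawn. C1-C2 and S5-C8 form in the same step, so one saddle point stands between the two molecules and the ring. How high is the climb to it?

Each number in a solvent rests on single points at the gas-phase geometries, in electronic energy at B3LYP-D3(BJ)/def2-SVP, and is set against the gas phase; the barrier is counted from the complex of the two partners; up to 0.5 kcal/mol counts as about the same.

The calculation gives this ring closure a barrier of 7.9 kcal/mol in the gas phase.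

For acetonitrile, the conductor-like model raises the barrier by 1.0 kcal/mol; SMD raises it by 1.4 kcal/mol.

For toluene, the conductor-like model raises the barrier by 0.5 kcal/mol; SMD raises it by 1.1 kcal/mol: the first counts as about the same as in the gas phase.

Between the two solvents in the conductor-like model the barrier differs by 0.5 kcal/mol, which counts as about the same.

The charges are IAO charges.

The labelled atoms as drawn are C1, N7 and S5 of the chain and C2 and C8 of the alkyne, and at them C1-C2 and S5-C8 form while C1-N7 and C2-C8 go from triple bonds to ring bonds.

The labelled atoms bear 0.11 e more charge, whatever its sign, at the transition state than at the reactant end of the path.

Of every 100 steps computed alike whose labelled atoms bear over 0.10 e more charge, signs aside, at the transition state, acetonitrile in the conductor-like model lowers the barrier in 64, leaves it about the same in 21 and raises it in 15: this step is one of the 15 with the higher barrier; in SMD acetonitrile raises this step's barrier.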